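Look at what sits around the reacting atoms in `CO[C:4](=[O:5])[CH-:2][N+:6]#[C:3]c1ccccc1F>>CO[c:4]1[o:5][c:3](-c2ccccc2F)[n:6][cH:2]1`. C2 carries a hydrogen and the formal negative charge. Its two other neighbours are C4, the carbonyl carbon of the methyl ester, and N6, which holds the formal positive charge. N6 is joined by a triple bond to C3, and C3 carries the phenyl ring with a fluorine on the carbon next to the point of attachment. O5 is the carbonyl oxygen on C4, and C4 also bears the methoxy group. Walk along the chain O5, C4, C2, N6, C3: that makes five atoms with O5 and C3 at the two ends, so a bond between them closes a five-membered ring. On the right, C3-O5 is the new bond, the methoxy group stays on C4, the aryl group stays on C3, and the formal charges are gone.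

As drawn, from left to right, this step is a ring closure of a C-acyl nitrile ylide to an oxazole.

Anyone planning to make this ring has three plain questions. How high is the barrier? How far does that number differ from one level of theory to another? And what energy separates the two ends of the step?

To put numbers on these, unless something else is named, an energy here is an electronic energy at B3LYP-D3(BJ)/def2-SVP in the gas phase and a barrier is counted from the reactant at its lowest located minimum. The saddle point and the minima on both sides were optimised at B3LYP-D3(BJ)/def2-SVP, and every other level named below is a single point on those structures.

Changing the basis set comes up for inspection now: in electronic energy in the gas phase, the change from B3LYP-D3(BJ)/def2-SVP to B3LYP-D3(BJ)/6-31G(d)//B3LYP-D3(BJ)/def2-SVP moves the barrier, counted from the reactant at its lowest located minimum, by 0.6 kcal/mol: the two values count as about the same.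

As for the height of the step itself, keeping the structures of the saddle point and of the minima on both sides as B3LYP-D3(BJ)/def2-SVP gave them, the barrier in electronic energy above the reactant at its lowest located minimum in the gas phase is 6.9 kcal/mol at B3LYP-D3(BJ)/def2-SVP, 6.3 kcal/mol at B3LYP-D3(BJ)/6-31G(d) and 8.0 kcal/mol at M06-2X/def2-TZVP.

Now the two ends of the step, the open-chain ylide and the finished ring. The calculation arrives at a reaction energy of -22.3 kcal/mol at B3LYP-D3(BJ)/def2-SVP in the gas phase, in electronic energy, between the reactant and the product, each at its lowest located minimum. Beside that value stands a reaction energy of -23.5 kcal/mol at B3LYP-D3(BJ)/6-31G(d)//B3LYP-D3(BJ)/def2-SVP in the gas phase, in electronic energy, between the reactant and the product, each at its lowest located minimum. The third value is a reaction energy of -28.7 kcal/mol at M06-2X/def2-TZVP//B3LYP-D3(BJ)/def2-SVP in the gas phase, in electronic energy, between the reactant and the product, each at its lowest located minimum.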